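The reaction `C/[CH:2]=[CH:9]/[CH2:4][B:3](F)F>>C[C@H:2]([CH:9]=[CH2:4])[B:3](F)F` starts from a boron atom B3 that carries two fluorines and sits on the methylene carbon C4. C4 is joined to C9, and C9 stands in a double bond to C2, which bears the methyl group. On the right of the arrow B3 sits on C2, next to that methyl group, and C9 is doubly bonded to the methylene end C4. B3-C2 forms and B3-C4 breaks, while C4-C9 rises to a double bond and C9-C2 drops to a single bond. The step drawn here, read from left to right, is a 1,3-borotropic shift of an allylboron compound.

The forecaster reasoned that the empty p orbital on boron would take up density from the allyl pi system. It pictured a compact bridged saddle point with B3 partly bonded to C2 and C4 at once. It expected a single stage with one saddle point and no intermediate. The forecaster concluded that boron would never come free, and it reasoned that the breaking of B3-C4 and the forming of B3-C2 would run together. It also reasoned that lone-pair donation from the two fluorines would reduce the Lewis acidity of B3. That should leave the bridged arrangement less stabilised and should show in the barrier. The forecaster judged the effect of the methyl group on C2 to be minor and expected the transition state near the middle of the path.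

Unless something else is named, an energy here is an electronic energy at B3LYP-D3(BJ)/def2-SVP in the gas phase, and a barrier is counted from the minimum at the reactant end of the path. The bond orders are of Wiberg's kind, in the IAO basis. Turning to the two bonds at B3, at 1% of the stretch of the path in which the bonds change the electronic energy at B3LYP-D3(BJ)/def2-SVP in the gas phase is 10.7 kcal/mol above the minimum at the reactant end of the path, with B3-C2 at 2.55 Å (bond order 0.09), B3-C4 at 1.57 Å (0.94).

Where does the transition state lie? The transition state comes at 58% of the stretch of the path in which the bonds change. The blind forecast that the transition state would be central holds: judged by how far the bond changes have come at the transition state, 53% on average (under 40% early, over 60% late), the transition state is central; the per cent of the stretch says where it lies on the way, which is another measure.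

And do B3-C2 and B3-C4 change together or one after the other? B3-C2 is half changed at 54% of the stretch of the path in which the bonds change, and B3-C4 is half changed at 60% of that stretch. The blind forecast that the two bonds would change together along the path is close to what the numbers show: they lean away from it only in putting B3-C2 slightly ahead, and not by enough on every measure for a firm call.

The climb to the transition state comes out as a barrier in electronic energy above the minimum at the reactant end of the path at ωB97M-V/def2-TZVP//B3LYP-D3(BJ)/def2-SVP in the gas phase that comes to 31.7 kcal/mol. The path's own profile has a barrier in electronic energy above the minimum at the reactant end of the path at B3LYP-D3(BJ)/def2-SVP in the gas phase that comes to 32.2 kcal/mol. The blind forecast of 27.0 kcal/mol for the barrier in electronic energy above the minimum at the reactant end of the path at B3LYP-D3(BJ)/def2-SVP in the gas phase came out 5.2 kcal/mol too low. As for the number of stages, the blind forecast that the path would run in one stage holds: the path has a single stage.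

Back at the bonds to B3, at 97% of the stretch of the path in which the bonds change the electronic energy at B3LYP-D3(BJ)/def2-SVP in the gas phase is 14.4 kcal/mol above the minimum at the reactant end of the path, with B3-C2 at 1.57 Å (bond order 0.91), B3-C4 at 2.45 Å (0.11). The point at 97% of that stretch is not the path's end: its energy stands 10.8 kcal/mol above the minimum at the product end of the path. The calculation gives a 3.6 kcal/mol reaction energy in electronic energy between the minima at the two ends of the path at B3LYP-D3(BJ)/def2-SVP in the gas phase.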